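Which groups sit on the atoms that react in `COC(=O)C[C:1]#[N+:6][CH-:4]/[CH:9]=[N:2]/C>>COC(=O)C[c:1]1[n:2](C)[cH:9][cH:4][n:6]1`? C1 carries a methylene group, and that methylene bears the methyl ester group. N2 carries a methyl group. C4 and C9 each carry one hydrogen.

As drawn, from left to right, this step is a ring closure of a C-imidoyl nitrile ylide to an imidazole.

What is the molecule on the left? It is an open chain with two formal charges, plus on N6 and minus on C4. Its reacting stretch runs C1, N6, C4, C9, N2. A triple bond joins C1 to N6 at one end of that stretch, and a double bond joins C9 to N2 at the other.

What is the molecule on the right? It is one neutral molecule, and those five atoms now make up a ring of five. The formal charges on N6 and C4 are gone.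

Which bonds are new, and which are gone? C1-N2 forms and closes the ring. It is the one new bond, and no bond breaks outright. C1 has two neighbours on the left and three on the right, with N2 as the new one. N2 likewise has two on the left and three on the right, with C1 as the new one.

What becomes of the other ring bonds? With the ring written in alternating single and double bonds, C9-N2 drops to a single bond and C4-C9 rises to a double bond. C1-N6, triple on the left, is double on the right.

The class is one in which one molecule becomes another; both reaction energies are taken between the reactant and the product, each at its lowest located minimum, the reactant side's energy being taken off the product side's; energies, geometries and harmonic frequencies alike come from B3LYP-D3(BJ)/def2-SVP, gas phase; free energies are for ideal gases at 298.15 K, each species at 1 atm; the entropy term of a correction is minus that temperature times the change of entropy, so a loss of entropy gives it a plus sign.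

For this step the calculation gives a reaction energy of -61.3 kcal/mol in electronic energy and of -57.4 kcal/mol in free energy: its correction is +3.9 kcal/mol.

The entropy term alone comes to +1.8 kcal/mol: as many molecules leave as entered, and what changes is mostly vibration; the rest of the correction, +2.1 kcal/mol, is zero-point energy and thermal enthalpy.

Taking every class together, over 17,607 computed steps in which one molecule becomes another, none larger than 26 non-hydrogen atoms, the median correction is +0.1 kcal/mol, four in five from -1.6 kcal/mol to +3.1 kcal/mol; where no class is known, the rule by the count of molecules adds nothing to the electronic reaction energy; keep a margin of 3.0 kcal/mol.

Counting this class alone, 77 steps give a median correction of +4.9 kcal/mol, four in five between +3.8 kcal/mol and +5.8 kcal/mol; this step's own correction lies inside that range.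

The class's rule gives a further step's reaction energy in free energy as its electronic reaction energy plus 4.9 kcal/mol, and its margin is 1.1 kcal/mol (how far that range reaches from its median: at least four in five of the counted steps stay within that margin); such a margin covers the correction alone and says nothing of how accurate either reaction energy is.

This step by the count of molecules: -61.3 kcal/mol unchanged, against -57.4 kcal/mol from the calculation, a gap of 3.9 kcal/mol, outside the count's margin of 3.0 kcal/mol.

The class's rule yields -61.3 kcal/mol plus 4.9 kcal/mol, that is -56.4 kcal/mol, and leaves 1.0 kcal/mol to the computed -57.4 kcal/mol: inside the class's margin of 1.1 kcal/mol; on this step the class's rule is the closer of the two. With the geometries unchanged, a better level, ωB97M-V/def2-TZVP, gives this step an electronic reaction energy of -68.4 kcal/mol.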